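In the dienophile `O=C[C:1](Br)=[CH2:7]`, C1 carries a bromine atom and a formyl group, and its neighbour C7 is a methylene end. The diene comes in two forms, `C/[CH:8]=[CH:5]/[CH:3]=[CH2:2]` and `c1coc(/[CH:8]=[CH:5]/[CH:3]=[CH2:2])c1`. In both, C2 is a methylene end, while the opposite terminal carbon, C8, carries a methyl group in one member and a 2-furyl group in the other. The reaction of the methyl member is drawn as `C/[CH:8]=[CH:5]/[CH:3]=[CH2:2].O=C[C:1](Br)=[CH2:7]>>C[C@H:8]1[CH:5]=[CH:3][CH2:2][CH2:7][C@@:1]1(Br)C=O`, and the 2-furyl member differs from it in that one group alone. Two bonds form, C2-C7 and C8-C1, and a six-membered ring closes. C3-C5 rises to a double bond, and C2-C3, C5-C8 and C7-C1 each drop to a single bond. The one change between the members sits on C8, an atom that gains a bond in the step.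

The forecaster reasoned that the formyl group and bromine on C1 would leave C8-C1 lagging behind C2-C7 and C8 becoming electron-poor. A methyl group would stabilize such a carbon only weakly. The forecaster thought that a 2-furyl group would push electron density from its ring oxygen into C8, and that it would raise the highest occupied orbital of the diene. It judged that the conjugation lost at C8 would cost less than this help would bring. The forecaster expected the 2-furyl member to have the lower barrier, and it guessed a value for the gap.

Read every energy as electronic energy at ωB97M-V/def2-TZVP on geometries from B3LYP-D3(BJ)/def2-SVP in the gas phase unless the sentence names something else, and every barrier as measured from the separated molecules. On the direction of the effect, the blind forecast that the 2-furyl member would have the lower barrier holds: the barrier in electronic energy above the separated molecules at ωB97M-V/def2-TZVP//B3LYP-D3(BJ)/def2-SVP in the gas phase for the methyl member, 13.8 kcal/mol, is higher than that for the 2-furyl member, 12.5 kcal/mol. The blind forecast of 2.0 kcal/mol for the gap by which the 2-furyl member would lie below the other, both barriers taken in electronic energy above the separated molecules at ωB97M-V/def2-TZVP//B3LYP-D3(BJ)/def2-SVP in the gas phase, came out 0.7 kcal/mol too large, which counts as a hit. Set side by side, the barrier in electronic energy above the separated molecules at ωB97M-V/def2-TZVP//B3LYP-D3(BJ)/def2-SVP in the gas phase of the 2-furyl member lies 1.3 kcal/mol below that of the methyl member.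

The transition states come next. Bond orders are Wiberg bond orders in the IAO basis, at B3LYP-D3(BJ)/def2-SVP. Each member's transition state is endo, with the formyl group s-cis to the C7-C1 double bond and the reacting atoms forming a ring of six atoms. The bond to ask about now is C8-C1, which ends on the atom bearing the varied group. C8-C1 at the transition state of the methyl member, 2.76 Å, is shorter than that bond at the transition state of the 2-furyl member, 2.85 Å. The other forming bond is C2-C7, and here the two members are about the same in the C2-C7 distance and the mean share of their change in bond order that the two forming bonds have made, all at the transition state. Within each member the two forming bonds can be set against each other. C2-C7 at the transition state of the methyl member, 2.01 Å, is shorter than C8-C1, 2.76 Å, and at the transition state of the methyl member, C2-C7 is further along than C8-C1. C8-C1 at the transition state of the 2-furyl member, 2.85 Å, is longer than C2-C7, 2.03 Å, and at the transition state of the 2-furyl member, C8-C1 is less advanced than C2-C7. As for the place on the path, the transition state is early in both members. The evenness of the bond changes is expressed by the synchronicity: the synchronicity at the transition state of the 2-furyl member, 0.40, is smaller than that at the transition state of the methyl member, 0.48.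

The step ends in the ring products `C[C@H]1C=CCC[C@@]1(Br)C=O` and `O=C[C@@]1(Br)CCC=C[C@H]1c1ccco1`, and the reaction energy in electronic energy between the separate, relaxed molecules of the two sides at ωB97M-V/def2-TZVP//B3LYP-D3(BJ)/def2-SVP in the gas phase for the 2-furyl member, -44.4 kcal/mol, is higher than that for the methyl member, -46.8 kcal/mol.

Does the C8-C1 distance at the transition state go along with the barrier here?

In this pair the lower barrier in electronic energy above the separated molecules at ωB97M-V/def2-TZVP//B3LYP-D3(BJ)/def2-SVP in the gas phase goes with the longer C8-C1 distance at the transition state.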